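Let us begin with what the forecaster could see, and what not. It could see the two drawn structures, the list of bonds that change, and the method. The reactant is `C=[C:9]([C:8](C)=O)[C:5](O)=[C:1](C)C`. The product is `C=[C:9]=[C:5](O)[C:1](C)(C)[C:8](C)=O`. It saw no number from the calculation.

What do the drawings say? In the reactant the acetyl carbon C8 is bonded to C9, and C9 also carries a methylene group. C5 bears the hydroxyl group, and C1 bears two methyl groups. In the product C8 is bonded to C1. C8-C1 forms and C8-C9 breaks. C5-C9 rises to a double bond, and C5-C1 drops to a single bond. The reacting atoms C8, C9, C5 and C1 make a ring of four atoms at the saddle point.

How did the forecaster reason toward a barrier? The forecaster pictured the acetyl carbon bridging the two outer carbons of the three-carbon frame with two partial bonds. It reasoned that such a bridged arrangement would be costly. The forecaster argued that the reactant would also give up the stabilisation of its conjugated enol ketone, so it expected a high barrier.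

And the look of the transition state? The forecaster thought that the product should lie above the reactant, since an allene and a quaternary carbon would replace the conjugated system. It concluded that the transition state should therefore lean toward the product. The forming bond was expected to be the shorter of the two, and the breaking bond was expected to be the longer.

Now you can turn to the calculation, geometry first. The saddle point shows 1.97 Å for C8-C1 and 1.96 Å for C8-C9 at the transition state. You need one convention for the next numbers: the charges are IAO charges and the bond orders are of Wiberg's kind, in the IAO basis, at B3LYP-D3(BJ)/def2-SVP on the data set's geometries. On how far each has come: C8-C1 has made 50% of its change in bond order at the transition state, and C8-C9 has made 56% of its change in bond order. For the pair you can note that the two forming and breaking bonds have made 53% of their change in bond order on average. The other two ring bonds show a bond order of 1.21 for C5-C9 and a bond order of 1.16 for C5-C1.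

How high is the saddle point? A word on the energies is due here: unless something else is named, an energy here is an electronic energy at B3LYP-D3/TZVP in the gas phase, and a barrier is counted from the reactant as the data set optimised it on its own. The saddle point and the energies, at B3LYP-D3/TZVP, come from the RGD1 data set, which assigned the saddle point to this reaction with a trained classifier and reports no path followed from it at a DFT level; ours, on the data set's geometries, are the bond orders and charges, at B3LYP-D3(BJ)/def2-SVP. The calculation gives a 67.6 kcal/mol barrier in electronic energy at B3LYP-D3/TZVP in the gas phase (above the reactant as the data set optimised it on its own). Between the two sides it gives a 16.4 kcal/mol reaction energy in electronic energy at B3LYP-D3/TZVP in the gas phase (between the molecules of the two sides, each as the data set optimised it on its own). For the way back it gives a reverse barrier of 51.2 kcal/mol in electronic energy at B3LYP-D3/TZVP in the gas phase (above the product as the data set optimised it on its own).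

That leaves the verdicts, item by item. On the barrier: the blind forecast of 41.0 kcal/mol for the barrier in electronic energy at B3LYP-D3/TZVP in the gas phase (above the reactant as the data set optimised it on its own) came out 26.6 kcal/mol too low. On the forming bond: the blind forecast of 2.10 Å for C8-C1 at the transition state came out 0.13 Å too long, which counts as a hit. On the breaking bond: the forecast of 2.22 Å for C8-C9 came out 0.26 Å too long. On the position of the saddle point: the blind forecast that the transition state would be late does not hold: this is a central transition state.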